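Start from what sits at the reacting atoms, as drawn: `CCC(=O)[N-:6][N+:4](C)=[CH2:3].C[C:7]#[C:8]CO>>CCC(=O)[N:6]1[N:4](C)[CH2:3][C:8](CO)=[C:7]1C`. The step drawn here, read from left to right, is a 1,3-dipolar cycloaddition of an azomethine imine to an alkyne. In the azomethine imine, N6 bears a formal negative charge and a propanoyl group. N4, bonded to N6, bears the formal positive charge and a methyl group, and it is double-bonded to C3, a methylene end with two hydrogens. The alkyne is unsymmetrical: C7 carries a methyl group and C8 a hydroxymethyl group. Now the pairing of the ends. C3-C8 forms, joining the methylene end to the carbon with the hydroxymethyl group. N6-C7 forms, joining the acylated nitrogen to the carbon with the methyl group. C3-N4 drops to a single bond. C7-C8 drops from a triple to a double bond, and that double bond lies in the product's five-membered ring of N6, N4, C3, C8 and C7. Both formal charges are gone in the product. A solvent model enters by single points alone, on the geometries optimised in the gas phase; all barriers rest on electronic energies from B3LYP-D3(BJ)/def2-SVP; the zero of every barrier is the separated molecules. This step has a barrier of 9.1 kcal/mol in the gas phase and one of 10.1 kcal/mol in a conductor-like polarizable continuum model of toluene: a change of +1.0 kcal/mol. In the class as counted, 187 steps, a median shift of +1.7 kcal/mol is found, and a span of +1.0 kcal/mol to +3.0 kcal/mol for eight of ten; this step belongs to those counted and lies at the lower edge of that span. Should a further step of the class come up, add 1.7 kcal/mol to the value in the gas phase, and the result estimates that step's barrier in the conductor-like model of toluene; the margin that goes with the estimate is 1.3 kcal/mol (so far does the span reach from its median); the margin tells how well the one medium's barrier can stand in for the other's, nothing on the continuum model's accuracy; at 1.3 kcal/mol the margin is over half of the median's 1.7 kcal/mol: the rule says which way the barrier shifts rather than how far. Worked through for this step, 9.1 kcal/mol plus 1.7 kcal/mol equals 10.8 kcal/mol; the calculation in the conductor-like model of toluene gives 10.1 kcal/mol, and that leaves 0.7 kcal/mol, inside the margin; had nothing been added, 1.0 kcal/mol would lie between the two.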